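`C[C:5](C)([CH:6]=O)[CH2:3][NH2:8]`

What has to happen to the bonds? N8-C6 forms, C5-C6 breaks and C3-N8 breaks, while C5-C3 rises to a double bond. That is read directly off the structures. The starting molecule `C[C:5](C)([CH:6]=O)[CH2:3][NH2:8]` carries on its quaternary carbon C5 two methyl groups, the aldehyde carbon C6 and the methylene carbon C3, and C3 bears the amino nitrogen N8. The products are the alkene `C[C:5](C)=[CH2:3]` and the amide `O=[CH:6][NH2:8]`. The nitrogen leaves C3 and ends on C6, and the aldehyde carbon leaves C5. The whole step is `C[C:5](C)([CH:6]=O)[CH2:3][NH2:8]>>C[C:5](C)=[CH2:3].O=[CH:6][NH2:8]`.

Which atoms take part at the saddle point? C5, C6, N8 and C3, and there the reacting atoms form a ring of four atoms.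

A sceptic wants to know what a barrier means before hearing one. From which structure is it counted, in which kind of energy, and at which level were the geometries found? The convention is this: unless something else is named, an energy here is an electronic energy at B3LYP-D3(BJ)/def2-SVP in the gas phase, and a barrier is counted from the minimum at the reactant end of the path. The saddle point and the minima on both sides were optimised at that level, and every other level named below is a single point on those structures.

How high is the climb at the geometry's own level? The calculation finds a 57.8 kcal/mol barrier in electronic energy above the minimum at the reactant end of the path at B3LYP-D3(BJ)/def2-SVP in the gas phase. And where does the path end? The product side comes with a reaction energy of -3.0 kcal/mol in electronic energy between the minima at the two ends of the path at B3LYP-D3(BJ)/def2-SVP in the gas phase.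

How firmly does such a number stand once the level is exchanged? Take the closest relative by name to begin with. This level yields a 57.7 kcal/mol barrier in electronic energy above the minimum at the reactant end of the path at B3LYP/def2-SVP//B3LYP-D3(BJ)/def2-SVP in the gas phase. As for the difference, going from B3LYP-D3(BJ)/def2-SVP to B3LYP/def2-SVP//B3LYP-D3(BJ)/def2-SVP, in electronic energy in the gas phase, moves the barrier, counted from the minimum at the reactant end of the path, by 0.2 kcal/mol, which counts as about the same. Its energy balance is a reaction energy of -5.0 kcal/mol in electronic energy between the minima at the two ends of the path at B3LYP/def2-SVP//B3LYP-D3(BJ)/def2-SVP in the gas phase.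

What does the next level say for the same saddle point? Computed there is a 62.9 kcal/mol barrier in electronic energy above the minimum at the reactant end of the path at M06-2X/def2-TZVP//B3LYP-D3(BJ)/def2-SVP in the gas phase. Set against the geometry's own level, going from B3LYP-D3(BJ)/def2-SVP to M06-2X/def2-TZVP//B3LYP-D3(BJ)/def2-SVP, in electronic energy in the gas phase, raises the barrier, counted from the minimum at the reactant end of the path, by 5.0 kcal/mol. For the two ends of the path it has a reaction energy of -0.5 kcal/mol in electronic energy between the minima at the two ends of the path at M06-2X/def2-TZVP//B3LYP-D3(BJ)/def2-SVP in the gas phase.

One level remains to be asked. For the climb it returns a 62.6 kcal/mol barrier in electronic energy above the minimum at the reactant end of the path at ωB97M-V/def2-TZVP//B3LYP-D3(BJ)/def2-SVP in the gas phase. For the ends of the path it returns a reaction energy of -0.3 kcal/mol in electronic energy between the minima at the two ends of the path at ωB97M-V/def2-TZVP//B3LYP-D3(BJ)/def2-SVP in the gas phase. And the distance from the starting value? Here going from B3LYP-D3(BJ)/def2-SVP to ωB97M-V/def2-TZVP//B3LYP-D3(BJ)/def2-SVP, in electronic energy in the gas phase, raises the barrier, counted from the minimum at the reactant end of the path, by 4.8 kcal/mol.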